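In `C[C:9]#[N+:2][CH2-:3].C[C:1]#[C:5]c1c(F)c(F)c(F)c(F)c1F>>C[C:9]1=[N:2][CH2:3][C:5](c2c(F)c(F)c(F)c(F)c2F)=[C:1]1C` the nitrile ylide `[CH2-:3][N+:2]#[C:9]C` meets a disubstituted alkyne. On the ylide, C3 is a methylene carbon bonded to N2, and C9 carries a methyl group. On the alkyne, C1 carries a methyl group and C5 carries an aryl ring. Two bonds form, C9-C1 and C3-C5. The product `CC1=NCC(c2c(F)c(F)c(F)c(F)c2F)=C1C` contains a five-membered ring.

The second member starts from the alkyne `C[C:1]#[C:5]c1ccccc1F` and ends in `C[C:9]1=[N:2][CH2:3][C:5](c2ccccc2F)=[C:1]1C`. One group differs: the pentafluorophenyl ring of `C[C:1]#[C:5]c1c(F)c(F)c(F)c(F)c1F` is replaced by a 2-fluorophenyl ring. This group stands directly on C5, an atom that receives one of the new bonds. Both rings carry a fluorine on a ring carbon next to the one bonded to C5.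

From these structures the forecaster expected the ylide to seek an alkyne with a low-lying empty orbital. The forecaster reasoned that five fluorines would pull density out of the ring and through it out of the triple bond. That pull should lower the empty orbital of the alkyne and improve its match with the filled orbital of the ylide. The 2-fluorophenyl ring was thought to withdraw mildly by induction and still donate by conjugation, so that the alkyne would stay a moderate acceptor. The forecaster expected the pentafluorophenyl member to have the lower barrier. It reasoned that substituent effects on a cycloaddition of this kind would be real but not dramatic, and it expected the gap to be clear on that account.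

Barriers are counted from the complex of the two partners; unless something else is named they are given in electronic energy, in the gas phase, at ωB97M-V/def2-TZVP//B3LYP-D3(BJ)/def2-SVP. The blind forecast that the pentafluorophenyl member would have the lower barrier holds: the barrier in electronic energy above the complex of the two partners at ωB97M-V/def2-TZVP//B3LYP-D3(BJ)/def2-SVP in the gas phase for the 2-fluorophenyl member, 12.5 kcal/mol, is higher than that for the pentafluorophenyl member, 11.0 kcal/mol. Set from one member to the other, the barrier in electronic energy above the complex of the two partners at ωB97M-V/def2-TZVP//B3LYP-D3(BJ)/def2-SVP in the gas phase of the 2-fluorophenyl member lies 1.5 kcal/mol above that of the pentafluorophenyl member. On the size of this gap, the blind forecast of 2.5 kcal/mol for the gap by which the pentafluorophenyl member would lie below the other, both barriers taken in electronic energy above the complex of the two partners at ωB97M-V/def2-TZVP//B3LYP-D3(BJ)/def2-SVP in the gas phase, came out 1.0 kcal/mol too large, which counts as a hit.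

The aryl group stands on C5. The next bond to ask about is C3-C5. C3-C5 at the transition state of the pentafluorophenyl member, 2.64 Å, is longer than that bond at the transition state of the 2-fluorophenyl member, 2.60 Å. The second forming bond, C9-C1, joins the two methyl-bearing carbons, and within each member it can be set against C3-C5. C3-C5 at the transition state of the pentafluorophenyl member, 2.64 Å, is longer than C9-C1, 2.34 Å. In the other member, C9-C1 at the transition state of the 2-fluorophenyl member, 2.35 Å, is shorter than C3-C5, 2.60 Å.

The bond orders are of Wiberg's kind, in the IAO basis, at B3LYP-D3(BJ)/def2-SVP. The two members are about the same in the C9-C1 distance, the share of its change in bond order that C9-C1 has made and the share of its change in bond order that C3-C5 has made, all at the transition state. As for the position of the saddle point on the path, the transition state is early in both members.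

The step ends in the ring product, and the reaction energy in electronic energy between the minima at the two ends of the path at ωB97M-V/def2-TZVP//B3LYP-D3(BJ)/def2-SVP in the gas phase for the pentafluorophenyl member, -92.6 kcal/mol, and that for the 2-fluorophenyl member, -91.7 kcal/mol, are about the same. The method behind the geometries supplies a second pair of barriers: a barrier of 9.7 kcal/mol in electronic energy above the complex of the two partners at B3LYP-D3(BJ)/def2-SVP in the gas phase for the pentafluorophenyl member and a barrier of 11.0 kcal/mol in electronic energy above the complex of the two partners at B3LYP-D3(BJ)/def2-SVP in the gas phase for the 2-fluorophenyl member.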